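`Br[C:6]([CH:1]=[CH2:8])=[CH2:9].Fc1cc(F)cc(C[CH:3]=[O:7])c1`

Question: how does the group on C6 of the diene change the barrier of its cycloaddition to an aldehyde, and which quantity of the transition state goes along with that barrier?

Start with the groups as drawn, here for the bromo member: `Br[C:6]([CH:1]=[CH2:8])=[CH2:9].Fc1cc(F)cc(C[CH:3]=[O:7])c1>>Fc1cc(F)cc(C[C@H:3]2[CH2:8][CH:1]=[C:6](Br)[CH2:9][O:7]2)c1`. The aldehyde `[O:7]=[CH:3]Cc1cc(F)cc(F)c1` is the same partner in all four members. Its carbonyl carbon C3 bears one hydrogen and a methylene group, and that methylene links it to a phenyl ring with two fluorine atoms. Its oxygen O7 is bonded to C3 alone. The diene `[CH2:8]=[CH:1][C:6](=[CH2:9])Br` has two methylene ends, C8 and C9. C8 is joined to C1, which bears one hydrogen, and C9 is joined to C6. C1 and C6 are joined to each other. The varied group stands on C6, directly beside the reacting end C9, with C1 between it and the other reacting end C8.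

Two bonds form, C8-C3 and C9-O7, and at the transition state the reacting atoms form a ring of six atoms. Along the way C3-O7 drops to a single bond, C8-C1 and C6-C9 drop to single bonds, and C1-C6 rises to a double bond. The drawn product `Fc1cc(F)cc(C[C@H:3]2[CH2:8][CH:1]=[C:6](Br)[CH2:9][O:7]2)c1` is a six-membered ring holding one oxygen, with the varied group still on C6.

The other three dienes are `[CH2:8]=[CH:1][C:6](=[CH2:9])C` for the methyl member, `[CH2:8]=[CH:1][C:6](=[CH2:9])C(F)(F)F` for the trifluoromethyl member and `[CH2:8]=[CH:1][C:6](=[CH2:9])C=O` for the formyl member. As drawn, the members fall into two groups. In the bromo member a halogen atom is attached to C6 directly. In the other three a carbon is attached to C6, and that carbon bears three hydrogens in the methyl member, three fluorines in the trifluoromethyl member, and one hydrogen and a doubly bonded oxygen in the formyl member. The formyl member therefore carries a second carbonyl group, joined to the diene at C6.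

From these structures one would expect the aldehyde to act as the electron-poor partner, with the barrier falling as the diene becomes richer. The forecaster pictured positive charge gathering around C6 at the transition state, mistaking C6 for the cationic centre: as C8 bonds to the carbonyl carbon, any such charge falls mainly on C1 and C9, the ends of the developing allyl unit. In the forecaster's view a group on C6 would feel that charge directly. From that mistaken premise the forecaster argued that a methyl group would donate electrons and stabilise a cationic C6, which would give the methyl member the lowest barrier. Bromine would withdraw by induction yet give electron density back from its lone pairs, so the forecaster judged that the bromo member would come second. The forecaster reasoned that a trifluoromethyl group would withdraw purely by induction and destabilise the supposed neighbouring positive centre, and it thought that the barrier would stand above that of the bromo member. A formyl group should lower the filled orbital of the diene most strongly and stabilise the starting diene by conjugation, so the forecaster judged that the formyl member would have the highest barrier.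

One convention covers the energies from here on: the setting, unless another is named: electronic energy, ωB97M-V/def2-TZVP//B3LYP-D3(BJ)/def2-SVP, the gas phase, with a barrier measured from the separated molecules. Turning to the barriers themselves: the blind forecast that the barriers would rise in the order the methyl member, the bromo member, the trifluoromethyl member and the formyl member does not hold: in rising order of the barrier in electronic energy above the separated molecules at ωB97M-V/def2-TZVP//B3LYP-D3(BJ)/def2-SVP in the gas phase: the formyl member, 18.6 kcal/mol; the trifluoromethyl member, 21.2 kcal/mol; the methyl member, 24.0 kcal/mol, and the bromo member, 24.1 kcal/mol, about the same. Across the series the calculation gives a range of 5.5 kcal/mol between the lowest and the highest value of the barrier in electronic energy above the separated molecules at ωB97M-V/def2-TZVP//B3LYP-D3(BJ)/def2-SVP in the gas phase in the series. Beside it stands a range of 5.2 kcal/mol between the lowest and the highest value of the barrier in electronic energy above the separated molecules at B3LYP-D3(BJ)/def2-SVP in the gas phase in the series.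

Does the reaction energy go along with the barrier? In rising order of the reaction energy in electronic energy between the separate, relaxed molecules of the two sides at ωB97M-V/def2-TZVP//B3LYP-D3(BJ)/def2-SVP in the gas phase: the formyl member, -33.0 kcal/mol; the bromo member, -30.4 kcal/mol, and the trifluoromethyl member, -30.1 kcal/mol, and the methyl member, -29.9 kcal/mol, about the same.

Next comes the geometry of the saddle point, beginning with the new carbon-carbon bond. The optimised structures have C8-C3 at 2.06 Å at the transition state of the bromo member and C8-C3 at 2.03 Å at the transition state of the methyl member. For the two remaining members they have C8-C3 at 2.07 Å at the transition state of the trifluoromethyl member and C8-C3 at 2.07 Å at the transition state of the formyl member.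

How far have the two new bonds come? For this question, bond orders are Wiberg bond orders in the IAO basis, at B3LYP-D3(BJ)/def2-SVP. The transition state is central in all four members. On average the two forming bonds stand at 41% of their change in bond order at the transition state of the bromo member, and on average the two forming bonds stand at 41% of their change in bond order at the transition state of the methyl member. On average the two forming bonds stand at 43% of their change in bond order at the transition state of the trifluoromethyl member, and on average the two forming bonds stand at 42% of their change in bond order at the transition state of the formyl member.

How evenly do the two new bonds change? The computed values start with a synchronicity of 0.88 at the transition state of the bromo member and a synchronicity of 0.83 at the transition state of the methyl member. Next come a synchronicity of 0.95 at the transition state of the trifluoromethyl member and a synchronicity of 0.94 at the transition state of the formyl member.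

Now the new carbon-oxygen bond, at the same point of the path. In rising order of the length of C9-O7 at the transition state: the trifluoromethyl member, 1.96 Å, and the formyl member, 1.98 Å, about the same; the bromo member, 2.03 Å; the methyl member, 2.08 Å.

And how does the barrier go with the C9-O7 distance at the transition state?

Among the four members, in every pair that differs in both, the lower barrier in electronic energy above the separated molecules at ωB97M-V/def2-TZVP//B3LYP-D3(BJ)/def2-SVP in the gas phase goes with the shorter C9-O7 distance at the transition state; in one further pair the barrier differs though that distance does not.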